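`C[C:8](C)=[C:2](O)N[C:4](=O)[NH2:6]`

Two methyl groups sit on C8 and a hydroxyl group sits on C2 in the step drawn as `C[C:8](C)=[C:2](O)N[C:4](=O)[NH2:6]>>C[C:8](C)([C:2]1(O)N[C:4]1=O)[NH2:6]`. The class of this step gathers steps that start from one molecule, drawn from two public data sets and recomputed alike, in each of which, as here, a carbon-carbon bond forms, a carbon-nitrogen bond forms, a carbon-nitrogen bond breaks and a carbon-carbon double bond becomes a single bond. Of a structure only the changing bonds, and which of them have an atom in common, decide on membership; 10 non-hydrogen atoms is the largest member's size.

The starting molecule is an open-chain urea. Its carbonyl carbon C4 stands between the amino group at N6 and an inner nitrogen, and that inner nitrogen carries the enol carbon C2, which is doubly bonded to C8. In this step the amino nitrogen N6 parts from the carbonyl carbon: the bond C4-N6 breaks. The same nitrogen becomes attached to the dimethyl-substituted carbon, where the new bond C8-N6 forms. The carbonyl carbon becomes attached to the enol carbon through the new bond C2-C4, and C2-C8 drops to a single bond. At the saddle point the reacting atoms form a ring of four atoms.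

New in the product `C[C:8](C)([NH2:6])[C:2]1(O)N[C:4]1=O` is a three-membered lactam ring made up of C2, C4 and the inner nitrogen. On this ring C2 bears the hydroxyl group and C8 as its substituents, and C8 now bears the amino group beside its two methyl groups.

Gas phase, electronic energies, barriers from the minimum at the reactant end of the path; the geometries come from B3LYP-D3(BJ)/def2-SVP. From B3LYP-D3(BJ)/def2-SVP to ωB97M-V/def2-TZVP this step's barrier goes from 99.2 kcal/mol to 95.1 kcal/mol: by -4.1 kcal/mol. That move has a median of -1.7 kcal/mol in its class (182 steps computed alike) and runs from -3.8 kcal/mol to +2.4 kcal/mol in eight of ten: this step lies under the lower end of that span. A median move of -1.7 kcal/mol is less than the scatter around it: the allowance counts for more than the median; the barrier at ωB97M-V/def2-TZVP of a next step computed alike is estimated by its barrier at B3LYP-D3(BJ)/def2-SVP with the class's median added, give or take 4.1 kcal/mol: it held in eight of ten or more of these steps. Left as it stands, this step's 99.2 kcal/mol at B3LYP-D3(BJ)/def2-SVP lies 4.1 kcal/mol from its barrier at ωB97M-V/def2-TZVP; the class's median added gives a sum of 97.5 kcal/mol, 2.4 kcal/mol away: within the allowance; the allowance is the greater distance from the median to an end of the span, so a step past the end nearer the median may still lie within it. The 182 steps counted include this step.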